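In `C[c:10]1[n:8][n:6][cH:1][n:9][n:4]1.CC[C:3](C(=O)OC)=[CH2:7]>>CC[C@@:3]1(C(=O)OC)[C@H:1]2[N:6]=[N:8][C@:10](C)([N:4]=[N:9]2)[CH2:7]1`, the reacting atoms carry these groups: a methyl group on C10 and a hydrogen on C1 in the ring, an ethyl group and a methyl ester group on C3 of the alkene, and two hydrogens on its methylene end C7. As drawn, from left to right, this step is a Diels-Alder reaction of an azine with an alkene.

What is each molecule? The azine `C[c:10]1[n:8][n:6][cH:1][n:9][n:4]1` is a six-membered ring of two carbons and four nitrogens. Going round it from C10, the atoms run N8, N6, C1, N9, N4, so each ring carbon stands between two nitrogens. The alkene `[CH2:7]=[C:3](CC)C(=O)OC` is an open-chain ester with its double bond C7-C3 at the end of the chain. The single product `CC[C@:3]1(C(=O)OC)[CH2:7][C@:10]2(C)[N:8]=[N:6][C@H:1]1[N:9]=[N:4]2` is bicyclic: two bridgehead carbons are linked by three bridges of two atoms each. C1 and C10 are the bridgeheads, and the bridges are N6 and N8, N9 and N4, C3 and C7.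

Which bonds are new? Two bonds form, C10-C7 and C1-C3. The methylene end of the alkene is joined to the ring carbon with the methyl group, and the carbon with the ethyl and ester groups to the ring carbon with the hydrogen.

Which bonds are gone? Each pair of atoms bonded on the left is still bonded on the right, and the difference lies in the order of the bond. C7-C3 drops to a single bond. C10-N4, C10-N8, N6-C1 and N9-C1 each drop to a single bond. N4-N9 and N8-N6 each rise to a double bond.

What surrounds the reacting atoms on the product side? C3 has four carbon neighbours, and C7 is a methylene group between C3 and C10. C10 is bonded to N8, N4, C7 and its methyl carbon, and C1 to N6, N9, C3 and its hydrogen.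

By reaction energy is meant the difference between the separate, relaxed molecules of the two sides; the comparison is of electronic energies in the gas phase; one set of geometries, optimised at B3LYP-D3(BJ)/def2-SVP, serves both levels. The reaction energy of this step is -19.7 kcal/mol at B3LYP-D3(BJ)/def2-SVP, -23.4 kcal/mol at ωB97M-V/def2-TZVP: a shift of -3.7 kcal/mol. Within the class, over 586 counted steps, the same change of level shifts the reaction energy by -3.8 kcal/mol in the median, by -5.1 kcal/mol to -2.7 kcal/mol in eight of ten; this step is among those counted and lies inside that span. For a further step in this class, its reaction energy at B3LYP-D3(BJ)/def2-SVP less 3.8 kcal/mol stands for the one at ωB97M-V/def2-TZVP, with a margin of 1.3 kcal/mol (how far that span reaches from its median); what the margin covers is the shift's spread among the counted steps, not the error of either level. For this step the rule yields -19.7 kcal/mol less 3.8 kcal/mol, that is -23.5 kcal/mol, against -23.4 kcal/mol at ωB97M-V/def2-TZVP, 0.1 kcal/mol away, inside the margin.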